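The forecaster could see two structures and the bonds that change between them. It could see no number from the calculation: no energy, no length, no bond order. Before it stood the reaction `C[C:7]#[N+:1][O-:6].C1CC1[C:4]#[CH:8]>>C[c:7]1[n:1][o:6][c:4](C2CC2)[cH:8]1`.

The step drawn here, read from left to right, is a 1,3-dipolar cycloaddition of a nitrile oxide to an alkyne.

Partner A is `C[C:7]#[N+:1][O-:6]`, which bears N1, O6 and C7, and partner B is `[CH:8]#[C:4]C1CC1`, which bears C4 and C8.

Start with what the drawing says. In partner A, C7 carries a methyl group and is triply bonded to N1, which bears a positive charge; N1 is joined to O6, which bears a negative charge. In partner B, C4 carries the cyclopropyl group and is triply bonded to C8, which bears the hydrogen of the alkyne. The bonds that form are C7-C8 and O6-C4. The product holds a ring of five atoms, running C7, N1, O6, C4, C8, with the methyl group on C7 and the cyclopropyl group on C4.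

Which of the two new contacts would tighten sooner? The forecaster reasoned that the oxygen end of partner A would lag. It expected C7-C8 to be the shorter contact at the transition state and O6-C4 the longer one. The forecaster thought that the cyclopropyl group on C4 would stretch O6-C4 a little further. It guessed a length for each contact.

How high would the climb be? The forecaster reasoned that the linear alkyne would have to bend on the way up, and it guessed one figure for the barrier.

Where on the path would the transition state lie? The forecaster expected a strongly exothermic step, and it concluded that the transition state would lie early. It expected both forming bonds to be still long at that point.

Now the calculation, one contact at a time. How far apart do C7 and C8 stand at the top of the climb? The optimised structure has C7-C8 at 2.20 Å at the transition state. The forecast of 2.20 Å for C7-C8 turned out exactly right, which counts as a hit. Next along the path comes C7-C8 at 1.43 Å at the product end of the path.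

What of the other contact, between O6 and C4? The saddle point holds O6-C4 at 2.44 Å at the transition state. The forecast of 2.50 Å for O6-C4 turned out 0.06 Å too long, which counts as a hit. Then comes O6-C4 at 1.34 Å at the product end of the path.

That leaves the height of the climb. What follows is electronic energy at M06-2X/def2-TZVP on geometries from B3LYP-D3(BJ)/def2-SVP in the gas phase, with each barrier counted from the separated molecules, wherever nothing else is named. For this climb, with the saddle point and the minima on both sides kept as optimised at B3LYP-D3(BJ)/def2-SVP, the barrier in electronic energy above the separated molecules in the gas phase comes to 11.2 kcal/mol at B3LYP-D3(BJ)/def2-SVP, 9.4 kcal/mol at B3LYP-D3(BJ)/6-31G(d), 12.9 kcal/mol at PBE0-D3(BJ)/def2-TZVP, 15.2 kcal/mol at ωB97M-V/def2-TZVP and 18.0 kcal/mol at M06-2X/def2-TZVP. The blind forecast of 12.0 kcal/mol for the barrier in electronic energy above the separated molecules at M06-2X/def2-TZVP//B3LYP-D3(BJ)/def2-SVP in the gas phase turned out 6.0 kcal/mol too low.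

Does a continuum around the molecules shift the climb? Going from the gas phase to a conductor-like polarizable continuum model of acetonitrile at B3LYP-D3(BJ)/def2-SVP, in electronic energy, raises the barrier, counted from the separated molecules, by 1.8 kcal/mol. For a second medium, going from the gas phase to the SMD (solvation model based on density) continuum model of toluene at B3LYP-D3(BJ)/def2-SVP, in electronic energy, raises the barrier, counted from the separated molecules, by 1.6 kcal/mol.

And the whole step, from the two molecules to the ring? The calculation arrives at a reaction energy that comes to -81.0 kcal/mol in electronic energy between the separate, relaxed molecules of the two sides at M06-2X/def2-TZVP//B3LYP-D3(BJ)/def2-SVP in the gas phase.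

What does the climb cost each partner? The electronic distortion energy of partner A at B3LYP-D3(BJ)/def2-SVP in the gas phase, 16.2 kcal/mol, is larger than that of partner B, 5.5 kcal/mol. Once the two meet, the 16.2 kcal/mol of electronic energy to distort partner A, the 5.5 kcal/mol of electronic energy to distort partner B and the electronic interaction energy of -10.5 kcal/mol between them add up to the barrier of 11.2 kcal/mol in electronic energy above the separated molecules at B3LYP-D3(BJ)/def2-SVP in the gas phase.

Next, the bonds themselves. Bond orders are Wiberg bond orders in the IAO basis and charges are IAO charges, at B3LYP-D3(BJ)/def2-SVP. How far have they come at the top of the climb? The two new contacts carry C7-C8 with a bond order of 0.27 at the transition state and O6-C4 with a bond order of 0.17. The bonds already present on the partners stand at N1-O6 with a bond order of 1.41, C7-N1 with a bond order of 2.13 and C8-C4 with a bond order of 2.59. C7-C8 has covered 22% of the way to its product bond order, and O6-C4 has covered 14% of the way to its product bond order. The path has a single stage. The two forming bonds have made 18% of their change in bond order on average at the transition state.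

On the look of the saddle point, the blind forecast that the transition state would be early holds: this is an early transition state.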